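What actually happens, bond by bond, when this sulfur ring opens?

Let us begin with the groups at the reacting atoms in the drawing, `C[C:6]1(C)[S:1][CH:9]=[CH:3][CH:8]=[C:2]1c1cccnc1>>C[C:6](C)=[C:2](c1cccnc1)/[CH:8]=[CH:3]\[CH:9]=[S:1]`. C6 carries two methyl groups, and its ring neighbour C2 carries a pyridine ring, attached through a carbon two ring bonds away from the nitrogen.

The step drawn here, read from left to right, is a six-electron ring opening of a 2H-thiopyran, in which the bond from sulfur to the saturated ring carbon breaks, to an open-chain thiocarbonyl compound with a cis middle double bond.

Take the reactant, a neutral six-membered ring made of S1, C6, C2, C8, C3 and C9. C6 is the saturated ring carbon, with single bonds to S1, C2 and both methyl carbons. S1 is bonded to C6 and C9, and the ring's double bonds are C2-C8 and C3-C9. Each of C8, C3 and C9 bears one hydrogen.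

Now take the product, a neutral chain running C6, C2, C8, C3, C9, S1. Sulfur stands at one end, bonded to C9 alone, and C6 stands at the other end with its two methyl groups.

Between these two structures, S1-C6 breaks. S1-C9 rises to a double bond, and that is the thiocarbonyl group at the end of the chain. C6-C2 rises to a double bond, and so does C8-C3. C2-C8 drops to a single bond, and C3-C9 drops to a single bond.

Both levels are run on one set of geometries, from B3LYP-D3(BJ)/def2-SVP; electronic energies in the gas phase are used throughout; each reaction energy is taken between the reactant and the product, each at its lowest located minimum. At M06-2X/def2-TZVP this step's reaction energy is 19.2 kcal/mol; at ωB97M-V/def2-TZVP it is 20.5 kcal/mol; the shift is +1.3 kcal/mol. Within the class, over 290 counted steps, shifts run from +0.8 kcal/mol to +1.7 kcal/mol in eight cases of ten, with a median of +1.4 kcal/mol; this step, one of those counted, lies inside that span. Given a further step of the class, add 1.4 kcal/mol to its reaction energy at M06-2X/def2-TZVP to estimate the one at ωB97M-V/def2-TZVP, usually to within 0.6 kcal/mol, as far as that span reaches from the median; it is the shift's spread that the margin measures: how near either level comes to the true value is another matter. Worked on this step, 19.2 kcal/mol plus 1.4 kcal/mol makes 20.6 kcal/mol, against 20.5 kcal/mol at ωB97M-V/def2-TZVP; the two values lie 0.1 kcal/mol apart, inside the margin.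

How often such an estimate holds was counted on some computed cases of the class; for further cases it may hold less often.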